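Start with the ring of atoms in which the bonds change: at the saddle point of `C[CH:6]=[C:9]=O.N[C:4](O)=[O:7]>>C[CH:6]1[C:9](=O)[O:7][C:4]1(N)O` it holds the four reacting atoms C6, C9, O7 and C4. In this step a carbon-carbon bond forms, a carbon-oxygen bond forms, a carbon-carbon double bond becomes a single bond and a carbon-oxygen double bond becomes a single bond; the steps of its class, steps that start from two molecules, taken from a public data set and computed anew, all share this pattern of bonds between the same elements. The class takes in which changing bonds share an atom and leaves out all else in a structure; in size the members go up to 10 non-hydrogen atoms.

What are the two molecules, then? The one on the left is methylketene: C6 bears a methyl group and one hydrogen and is double-bonded to C9, and C9 in turn is double-bonded to a terminal oxygen, which gives you two cumulated double bonds at that carbon. The other molecule is carbamic acid: C4 bears an amino group and a hydroxyl group and is double-bonded to O7. Which bonds change? You have two pairs of neighbours to look at, C6 and C9 in the one molecule, C4 and O7 in the other, and each new bond links one pair to the other. C6-C4 forms, a new bond from carbon to carbon. C9-O7 forms, a new bond from the central ketene carbon to the oxygen of the acid. Within the pairs, C6-C9 drops to a single bond and C4-O7 drops to a single bond. And what do you have in the product? It is a lactone with a ring of four members: O7 is now the ring oxygen between C4 and C9, C9 is the carbonyl carbon of the ring, C4 holds the amino and hydroxyl groups on a carbon with four single bonds, and C6 holds the methyl group and a hydrogen.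

In this class two molecules meet at the saddle point; level, geometries and harmonic frequencies: B3LYP-D3(BJ)/def2-SVP; ideal gases, 298.15 K, 1 atm each; barriers count from the separated molecules. To the electronic barrier are added the changes in zero-point energy and thermal enthalpy and the entropy term, which is minus the temperature times the change in entropy. This step's barrier goes from 31.1 kcal/mol in electronic energy to 46.6 kcal/mol in free energy: by +15.5 kcal/mol. +14.9 kcal/mol is the entropy term by itself: where two molecules moved and turned freely, one unit does so at the saddle point, and the rest has become vibration. 181 steps counted for the class: a median correction of +13.7 kcal/mol, four in five between +12.1 kcal/mol and +15.3 kcal/mol; this step's correction lies over that range. With only the electronic barrier of a further step in hand: add 13.7 kcal/mol, keep 1.6 kcal/mol as margin; at least four of five counted steps lay inside. Tried on this step: 31.1 kcal/mol and 13.7 kcal/mol add up to 44.8 kcal/mol; the calculation gives 46.6 kcal/mol: 1.8 kcal/mol off, outside the margin.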